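`N/[CH:8]=[N:9]\N[CH:4]=[O:3]`

C8 carries an amino group and one hydrogen and is doubly bonded to N9. C4 is a formyl carbon: it carries one hydrogen and is doubly bonded to O3. Between N9 and C4 stands one further nitrogen, bearing one hydrogen, and the reactant is an open chain with no ring. The step as drawn is `N/[CH:8]=[N:9]\N[CH:4]=[O:3]>>N[C@@H:8]1[O:3][C@@H:4]2N[N:9]21`.

The class of this step gathers steps that start from one molecule, drawn from two public data sets and recomputed alike, in each of which, as here, a carbon-nitrogen bond forms, a carbon-oxygen bond forms, a carbon-nitrogen double bond becomes a single bond and a carbon-oxygen double bond becomes a single bond. Of a structure only the changing bonds, and which of them have an atom in common, decide on membership; 8 non-hydrogen atoms is the largest member's size.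

Which bonds change, and between which atoms? Two bonds form. C4-N9 is a new bond from the formyl carbon to N9, across the nitrogen that stands between them. C8-O3 is a new bond from the carbon with the amino group to the formyl oxygen. C4-O3 drops to a single bond, and C8-N9 drops to a single bond.

What is new in the product? It has two rings that share the C4-N9 bond: a three-membered ring of C4, N9 and the further nitrogen, and a four-membered ring of C4, O3, C8 and N9. C4 now bears one hydrogen and three ring atoms, C8 bears its amino group, one hydrogen and two ring atoms, and O3 is a ring oxygen. Both C4 and C8 are drawn as stereocentres.

Both barriers are electronic energies in the gas phase, counted from the minimum at the reactant end of the path, on geometries from B3LYP-D3(BJ)/def2-SVP. This step's barrier is 70.6 kcal/mol at B3LYP-D3(BJ)/def2-SVP and 62.3 kcal/mol at ωB97M-V/def2-TZVP: it moves by -8.3 kcal/mol. Among the 36 steps of its class computed alike the median move is -4.5 kcal/mol; between -8.3 kcal/mol and -3.0 kcal/mol lie eight of ten: this step lies at the lower edge of that span. The barrier at ωB97M-V/def2-TZVP of a next step computed alike is estimated by its barrier at B3LYP-D3(BJ)/def2-SVP with the class's median added, give or take 3.8 kcal/mol: it held in eight of ten or more of these steps. If nothing is added, this step's barrier at B3LYP-D3(BJ)/def2-SVP is 8.3 kcal/mol off the one at ωB97M-V/def2-TZVP; the class's median added gives a sum of 66.1 kcal/mol, 3.8 kcal/mol away: within the allowance. This step is itself among the 36 steps counted.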